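The forecaster thought first of a ring closure. It pictured a cyclic diene closing a ring onto the carbon-carbon double bond of a chlorinated aldehyde.

What do the drawn structures say by themselves? The reaction is `Cl[C:1]1=[CH:2]C[CH:7]=[CH:4]1.O=C/[CH:9]=[CH:6]/Cl>>O=C[C@@H:9]1[C@H:2]2C[C@H:7]([CH:4]=[C:1]2Cl)[C@H:6]1Cl`. Partner A is `Cl[C:1]1=[CH:2]C[CH:7]=[CH:4]1`, which bears C1, C2, C4 and C7, and partner B is `O=C/[CH:9]=[CH:6]/Cl`, which bears C6 and C9. Two new bonds are needed, C2-C9 and C7-C6. A chlorine stands on C1, another on C6, and the aldehyde group hangs on C9. At the saddle point the reacting atoms form a ring of six atoms, in the endo arrangement.

Which of the two new bonds would be further developed? The forecaster reasoned that the aldehyde group pulls electrons and leaves the biggest accepting lobe on C6. It expected C7-C6 therefore to be the shorter contact, and it expected C2-C9 to trail with a clearly longer distance. The chlorine on C6 was thought to work the other way, as a weak donor that should send some of the polarization back toward C9, but this is probably mistaken, since a donor on C6 polarizes the double bond in the same sense as the aldehyde group does. The forecaster judged the chlorine on C1 to be a spectator.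

How far along would the saddle point lie? The forecaster argued that both contacts should still be long compared with finished bonds. It also expected the diene carbons to be only lightly pyramidalized, so that the structure would be an early one.

How high would the climb be? The forecaster reasoned from the parent pair without halogens. It expected the chlorine on the aldehyde partner to resist close approach and to damp the pull of the carbonyl group, so that the barrier should lie somewhat over the parent's.

Now the geometry. The optimised saddle point has a single imaginary frequency of 495i cm-1, and the path has a single stage. It shows a C2-C9 distance of 2.55 Å at the transition state. On this contact, the forecast of 2.40 Å for C2-C9 is 0.15 Å shorter than the calculated value and counts as a hit.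

The other contact comes next. The same structure has a C7-C6 distance of 2.01 Å. The forecast of 2.15 Å for C7-C6 is 0.14 Å longer than the calculated value and counts as a hit.

How much bonding do these distances carry? A convention is needed here: bond orders are Wiberg bond orders in the IAO basis and charges are IAO charges, at B3LYP-D3(BJ)/def2-SVP. By that count, the bond order of C7-C6 at the transition state, 0.49, is larger than that of C2-C9, 0.24. Expressed as progress, C2-C9 has made 25% of its change in bond order at the transition state, and C7-C6 has made 50% of its change in bond order. Further, on average the two forming bonds stand at 37% of their change in bond order. As to where the saddle point lies on the path, the blind forecast that the transition state would be early holds: the saddle point is early.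

Does charge move between the two molecules? In the calculation, partner A has given up 0.18 e of charge at the transition state, and partner B has taken up 0.18 e of charge at the transition state. The frontier orbitals can be set beside this: the gap from the HOMO of partner B to the LUMO of partner A at B3LYP-D3(BJ)/def2-SVP, 6.4 eV, is larger than the gap from the HOMO of partner A to the LUMO of partner B at B3LYP-D3(BJ)/def2-SVP, 3.9 eV.

What does it cost to reach this geometry? For the energies, what follows is electronic energy at ωB97M-V/def2-TZVP on geometries from B3LYP-D3(BJ)/def2-SVP in the gas phase wherever nothing else is named, with each barrier counted from the separated molecules. The cost can be split between the two molecules: the 16.6 kcal/mol of electronic energy to distort partner A, the 14.0 kcal/mol of electronic energy to distort partner B and the electronic interaction energy of -22.9 kcal/mol between them add up to the barrier of 7.7 kcal/mol in electronic energy above the separated molecules at B3LYP-D3(BJ)/def2-SVP in the gas phase.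

That leaves the climb itself, for which the calculation gives a barrier of 14.2 kcal/mol in electronic energy above the separated molecules at ωB97M-V/def2-TZVP//B3LYP-D3(BJ)/def2-SVP in the gas phase. Set against this number, the blind forecast of 17.0 kcal/mol for the barrier in electronic energy above the separated molecules at ωB97M-V/def2-TZVP//B3LYP-D3(BJ)/def2-SVP in the gas phase lies 2.8 kcal/mol over the calculated value.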